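How high is the barrier of this step, when one and the same saddle point seems to carry several different numbers?

That is a good question, so let us take it slowly and start with the molecules themselves. Here is the step as drawn: `CCCC[S:8]C.CC(=O)[CH2:5][Br:7]>>CCCC[S@+:8](C)[CH2:5]C(C)=O.[Br-:7]`. On the left, S8 carries a butyl group and a methyl group. C5 is a methylene carbon that carries Br7 and stands next to the carbonyl carbon of a ketone group. The step drawn here, read from left to right, is a bimolecular alkylation of a sulfide by an alkyl halide to a sulfonium salt. The new bond is S8-C5, and C5-Br7 breaks. The left side holds two neutral molecules, and the right side holds a cation with its positive charge on S8, along with a bromide anion.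

What might one say from these drawings alone? The forecaster reasoned that sulfur should attack C5 from the side opposite the bromine. The forecaster thought the ketone next to C5 should help the transition structure through overlap with its pi system. C5 was expected to be easy to reach, being a primary carbon, and bromide was expected to be a good leaving group. The forecaster argued that the sulfur should be a reasonably strong nucleophile, and that it would still pay for the positive charge it builds. The forecaster concluded that the barrier should lie under that of a plain primary bromide. For the reaction energy, the forecaster expected the surrounding medium to stabilise both ions. It judged the new sulfur-carbon bond comparable in strength to the lost carbon-bromine bond. It concluded that the products should lie below the reactants.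

Now to your question. Every number below belongs to one saddle point, and only the kind of energy or the starting point of the count differs. What follows is electronic energy at ωB97M-V/def2-TZVP on geometries from B3LYP-D3(BJ)/ma-def2-SVP (with p functions on hydrogen) in a conductor-like polarizable continuum model of acetonitrile wherever nothing else is named, with each barrier counted from the separated molecules; the geometries were optimised in that medium too. The calculation finds a 13.1 kcal/mol barrier in electronic energy above the separated molecules at ωB97M-V/def2-TZVP//B3LYP-D3(BJ)/ma-def2-SVP (with p functions on hydrogen) in a conductor-like polarizable continuum model of acetonitrile. The blind forecast of 14.0 kcal/mol for the barrier in electronic energy above the separated molecules at ωB97M-V/def2-TZVP//B3LYP-D3(BJ)/ma-def2-SVP (with p functions on hydrogen) in a conductor-like polarizable continuum model of acetonitrile lies 0.9 kcal/mol over the calculated value and counts as a hit.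

Let us now go through the kinds of energy, one at a time. The next kind gives a 13.4 kcal/mol barrier in electronic energy with zero-point energy above the separated molecules at ωB97M-V/def2-TZVP//B3LYP-D3(BJ)/ma-def2-SVP (with p functions on hydrogen) in a conductor-like polarizable continuum model of acetonitrile. Then comes a 13.7 kcal/mol barrier in enthalpy above the separated molecules at ωB97M-V/def2-TZVP//B3LYP-D3(BJ)/ma-def2-SVP (with p functions on hydrogen) in a conductor-like polarizable continuum model of acetonitrile.

The next kind of energy is the one that enters the rate constant of a step: the cost of reaching the saddle point at a given temperature, with the thermal motion of the molecules counted in.

For the free energy the calculation returns a 24.3 kcal/mol barrier in free energy (harmonic, 1 atm) above the separated molecules at ωB97M-V/def2-TZVP//B3LYP-D3(BJ)/ma-def2-SVP (with p functions on hydrogen) in a conductor-like polarizable continuum model of acetonitrile. The treatment of the low modes brings us to a 25.9 kcal/mol barrier in free energy (low modes after Grimme, 1 atm) above the separated molecules at ωB97M-V/def2-TZVP//B3LYP-D3(BJ)/ma-def2-SVP (with p functions on hydrogen) in a conductor-like polarizable continuum model of acetonitrile. A change of standard state leads to a 22.4 kcal/mol barrier in free energy (harmonic, 1 M) above the separated molecules at ωB97M-V/def2-TZVP//B3LYP-D3(BJ)/ma-def2-SVP (with p functions on hydrogen) in a conductor-like polarizable continuum model of acetonitrile. Its counterpart with the low modes treated is a 24.0 kcal/mol barrier in free energy (low modes after Grimme, 1 M) above the separated molecules at ωB97M-V/def2-TZVP//B3LYP-D3(BJ)/ma-def2-SVP (with p functions on hydrogen) in a conductor-like polarizable continuum model of acetonitrile.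

So far, every count has started from the separated molecules. The two partners also form a complex at the reactant end of the path, and a count can start there as well. From that complex the step has a 16.8 kcal/mol barrier in electronic energy above the complex of the two partners at ωB97M-V/def2-TZVP//B3LYP-D3(BJ)/ma-def2-SVP (with p functions on hydrogen) in a conductor-like polarizable continuum model of acetonitrile. The same starting point also yields an 18.2 kcal/mol barrier in free energy (harmonic, 1 M) above the complex of the two partners at ωB97M-V/def2-TZVP//B3LYP-D3(BJ)/ma-def2-SVP (with p functions on hydrogen) in a conductor-like polarizable continuum model of acetonitrile.

How far apart do the two starting points lie? Counted from the complex of the two partners the barrier in electronic energy at B3LYP-D3(BJ)/ma-def2-SVP (with p functions on hydrogen) in a conductor-like polarizable continuum model of acetonitrile is 4.7 kcal/mol higher than counted from the separated molecules. One caution: in a basis of this size each partner borrows the other's basis functions once the two are close, which lowers the complex and the transition state by a few kcal/mol against the separated molecules (basis-set superposition).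

Last of all, where does the step lead? The step has a reaction energy of -8.0 kcal/mol in electronic energy between the separate, relaxed molecules of the two sides at ωB97M-V/def2-TZVP//B3LYP-D3(BJ)/ma-def2-SVP (with p functions on hydrogen) in a conductor-like polarizable continuum model of acetonitrile. The blind forecast of -6.0 kcal/mol for the reaction energy in electronic energy between the separate, relaxed molecules of the two sides at ωB97M-V/def2-TZVP//B3LYP-D3(BJ)/ma-def2-SVP (with p functions on hydrogen) in a conductor-like polarizable continuum model of acetonitrile lies 2.0 kcal/mol over the calculated value and counts as a hit. The path has a reaction energy of -10.2 kcal/mol in electronic energy between the minima at the two ends of the path at ωB97M-V/def2-TZVP//B3LYP-D3(BJ)/ma-def2-SVP (with p functions on hydrogen) in a conductor-like polarizable continuum model of acetonitrile. It also has a reaction energy of -10.7 kcal/mol in electronic energy between the minima at the two ends of the path at B3LYP-D3(BJ)/ma-def2-SVP (with p functions on hydrogen) in a conductor-like polarizable continuum model of acetonitrile.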